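`O=[C:7]=[CH:3]F.CC(C(C)C)=[C:9]=[O:4]`

Two new bonds have to be made, C3-C9 and C7-O4, and two existing bonds change in order: C3-C7 drops to a single bond, and C9-O4 drops to a single bond. No atom is lost from either molecule, and the whole reaction reads `O=[C:7]=[CH:3]F.CC(C(C)C)=[C:9]=[O:4]>>C/C(C(C)C)=[C:9]1/[C@H:3](F)[C:7](=O)[O:4]1`. The partner that supplies C3 and C7 is fluoroketene, `O=[C:7]=[CH:3]F`. Its chain runs from an unlabelled oxygen through C7 to C3, with a double bond on each side of C7. C3 is the end carbon of this chain and carries one hydrogen and the fluorine atom. The partner that supplies C9 and O4 is isopropylmethylketene, `CC(=[C:9]=[O:4])C(C)C`. Its chain runs from O4 through C9 to an unlabelled end carbon, again with a double bond on each side of the central atom. That end carbon bears a methyl group and an isopropyl group, and both groups therefore sit next to C9. The product is `C/C(=[C:9]1\[O:4][C:7](=O)[C@H:3]1F)C(C)C`, and it contains a four-membered ring of three carbons and one oxygen. Going round this ring, the atoms are C3, C9, O4 and C7, and C7 is bonded back to C3. The fluorine atom and the hydrogen stay on C3, which is now a ring carbon with four different neighbours and is drawn with a defined configuration. C7 keeps the unlabelled oxygen as its carbonyl oxygen and, with the ring oxygen O4, makes up an ester group within the ring. C9 keeps its double bond to the carbon bearing the methyl and isopropyl groups. That carbon now lies outside the ring, and the two groups end up on this exocyclic double bond, which is drawn with a defined geometry.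

As drawn, this reaction is a [2+2] cycloaddition of two ketenes to a 4-alkylidene beta-lactone (the diketene type); a card of that class is counted over 30 such reactions that we have computed ourselves, each with a path that joins its two ends; all of them pair ketene or a monosubstituted ketene with a disubstituted ketene, come from parent structures in which the group on the end carbon of one ketene and the second group, beside methyl, on the end carbon of the other are varied, and have 11 to 14 non-hydrogen atoms in all. Energies are electronic energies at ωB97M-V/def2-TZVP//B3LYP-D3(BJ)/def2-SVP in the gas phase; a barrier counts from the separated molecules. From 10.9 kcal/mol to 21.1 kcal/mol run the middle eight tenths of the card's barriers; the median of all is 16.6 kcal/mol. The card's test on itself: each member is left out in turn and given the median of the others; the mean absolute error is 3.7 kcal/mol, and 33% of the estimates lie within two kcal/mol. The card's estimate for this reaction, made without it, comes to 16.7 kcal/mol. Calculated, the barrier is 14.8 kcal/mol. This barrier lies inside the span in which eight of ten of the card's barriers lie. The estimate is 1.9 kcal/mol too high; this miss is smaller than the card's mean error, 3.7 kcal/mol. At the saddle point, C3-C9: between 1.65 Å and 2.11 Å in eight of ten of the card's reactions, 1.90 Å by the card's estimate, 2.07 Å in the calculation; C7-O4: between 2.09 Å and 2.48 Å in eight of ten of the card's reactions, 2.41 Å by the card's estimate, 2.14 Å in the calculation. By how far its bonds have changed, this is an early transition state.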